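`N#Cc1ccc([C@H:5]2[CH2:4][CH:6]=[N:7]2)cc1`

C5 carries one hydrogen and a benzene ring with a cyano group at its para position, and it is bonded to the ring nitrogen N7 and to the methylene carbon C4. C6 stands between C4 and N7, carries one hydrogen and is doubly bonded to N7. The molecule holds a four-membered ring.

What becomes of these atoms? The step runs `N#Cc1ccc([C@H:5]2[CH2:4][CH:6]=[N:7]2)cc1>>N#Cc1ccc(/[CH:5]=[N:7]\[CH:6]=[CH2:4])cc1`.

As drawn, from left to right, this step is a four-electron ring opening of a 1-azetine.

C4-C5 breaks. C4-C6 rises to a double bond, N7-C5 rises to a double bond, and C6-N7 drops to a single bond. The benzene ring and its cyano group stay on C5 throughout. How high is the saddle point on the way there? What becomes of that figure when the kind of energy changes? And from which point is it counted?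

The height comes before anything else. Here what follows is electronic energy at ωB97M-V/def2-TZVP on geometries from B3LYP-D3(BJ)/def2-SVP in the gas phase wherever nothing else is named, with each barrier counted from the reactant at its lowest located minimum. For this opening the calculation finds a 39.0 kcal/mol barrier in electronic energy above the reactant at its lowest located minimum at ωB97M-V/def2-TZVP//B3LYP-D3(BJ)/def2-SVP in the gas phase.

What do the vibrations do to that figure? Zero-point energy enters at the next stage of the account, and the saddle point then has a 37.2 kcal/mol barrier in electronic energy with zero-point energy above the reactant at its lowest located minimum at ωB97M-V/def2-TZVP//B3LYP-D3(BJ)/def2-SVP in the gas phase. Enthalpy comes next, with a 37.2 kcal/mol barrier in enthalpy above the reactant at its lowest located minimum at ωB97M-V/def2-TZVP//B3LYP-D3(BJ)/def2-SVP in the gas phase. Free energy in the harmonic treatment gives a 37.6 kcal/mol barrier in free energy (harmonic, 1 atm) above the reactant at its lowest located minimum at ωB97M-V/def2-TZVP//B3LYP-D3(BJ)/def2-SVP in the gas phase.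

How are the soft vibrations handled? In the treatment of low modes after Grimme, the entropy of each vibration lies between that of a harmonic oscillator and that of a free rotor, the softer vibrations standing closer to the rotor, while zero-point energy and enthalpy stay harmonic. Treated this way, the step has a 37.4 kcal/mol barrier in free energy (low modes after Grimme, 1 atm) above the reactant at its lowest located minimum at ωB97M-V/def2-TZVP//B3LYP-D3(BJ)/def2-SVP in the gas phase.

What does the standard state do? The harmonic treatment comes to a 37.6 kcal/mol barrier in free energy (harmonic, 1 M) above the reactant at its lowest located minimum at ωB97M-V/def2-TZVP//B3LYP-D3(BJ)/def2-SVP in the gas phase, and the Grimme treatment comes to a 37.4 kcal/mol barrier in free energy (low modes after Grimme, 1 M) above the reactant at its lowest located minimum at ωB97M-V/def2-TZVP//B3LYP-D3(BJ)/def2-SVP in the gas phase.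

The zero of the count is the remaining question. One molecule reacts here, and the path itself begins on a minimum at its reactant end. Counted from there, the calculation has a 39.0 kcal/mol barrier in electronic energy above the minimum at the reactant end of the path at ωB97M-V/def2-TZVP//B3LYP-D3(BJ)/def2-SVP in the gas phase.

Where does the step lead? It ends in `[CH2:4]=[CH:6]/[N:7]=[CH:5]\c1ccc(C#N)cc1`, an open chain in which C5 is doubly bonded to N7 and C6 is doubly bonded to C4.

The opening has a reaction energy in electronic energy between the minima at the two ends of the path at B3LYP-D3(BJ)/def2-SVP in the gas phase that comes to -6.4 kcal/mol.

The step has a reaction energy in electronic energy between the minima at the two ends of the path at ωB97M-V/def2-TZVP//B3LYP-D3(BJ)/def2-SVP in the gas phase that comes to -0.5 kcal/mol.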